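The groups at the reacting atoms can be read off the drawn reaction, `C[C:8]#[N+:1][N-:6][C:3](c1ccccc1)=[C:4](C)[CH3:7]>>C/[CH:8]=[N:1]/[N:6]=[C:3](/c1ccccc1)[C:4](C)=[CH2:7]`.

The step drawn here, read from left to right, is a [1,6] shift of hydrogen from a methyl group, cis to the dipole on the far carbon of the vinyl group, to the nitrile carbon of an N-vinyl nitrile imine, giving an azine. This shift is one of two rival steps of this nitrile imine, and this calculation does not show it to beat the other, ring closure to a 4H-pyrazole.

In the reactant, C8 bears a methyl group and is drawn with a triple bond to N1. N1 carries the formal positive charge, and N6, bonded to it, carries the formal negative charge. N6 is bonded to C3, which bears the phenyl group and a double bond to C4. C4 bears two methyl groups; C7 is the carbon of one of them, and H7 is one of the three hydrogens on C7. The H7-C7 bond breaks and the H7-C8 bond forms. C3-N6 rises to a double bond, C7-C4 rises to a double bond, and C4-C3 drops to a single bond. N1-C8, drawn triple in the reactant, is a double bond in the product. In the azine, C8 bears the former H7 beside its methyl group, C7 is a methylene end on C4, and neither nitrogen carries a formal charge.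

The geometries come from B3LYP-D3(BJ)/def2-SVP; the barriers, electronic energies in the gas phase, count from the reactant at its lowest located minimum. From B3LYP/def2-SVP to B3LYP-D3(BJ)/def2-SVP this step's barrier goes from 23.6 kcal/mol to 22.7 kcal/mol: by -0.9 kcal/mol. The moves of 99 steps computed alike in its class have the median -2.5 kcal/mol; eight of ten moves range from -3.3 kcal/mol to -0.9 kcal/mol: this step lies at the upper edge of that span. The barrier at B3LYP-D3(BJ)/def2-SVP of a next step computed alike is estimated by its barrier at B3LYP/def2-SVP with the class's median added, give or take 1.6 kcal/mol: eight of ten or more of the steps counted came within the allowance. This step's own barriers, 23.6 kcal/mol at B3LYP/def2-SVP and 22.7 kcal/mol at B3LYP-D3(BJ)/def2-SVP, differ by 0.9 kcal/mol; the sum comes to 21.1 kcal/mol with the median, 1.6 kcal/mol away: within the allowance; on this step the median added makes the miss larger, not smaller. This step does not belong to the 99 steps counted.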